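I start with what is drawn. The reactant is `Cc1ccc([C:4]2=[CH:3][CH2:5][O:1][C:9](=O)[CH2:7]2)cc1`. It has one non-aromatic six-membered ring, and that ring holds an ester group. The ring oxygen is O1 and the carbonyl carbon of the ester is C9. A methylene carbon sits on each side of that ester unit: C5 on O1 and C7 on C9. C4 carries an aryl ring with a methyl group opposite the point of attachment. C3 carries one hydrogen and is joined to C4 by the ring's double bond. C5 is bonded to C3 and C7 is bonded to C4, so the ring closes.

The products are `[CH2:5]=[CH:3][C:4](=[CH2:7])c1ccc(C)cc1` and `O=[C:9]=[O:1]`. I read off the changes one by one. Two bonds break: C7-C9 and C5-O1. C4-C3 drops to a single bond. C7-C4 rises to a double bond. C3-C5 rises to a double bond. O1-C9 rises to a double bond. So the ring opens, carbon dioxide leaves with C9 and O1, and the remaining carbons form a diene with the aryl ring on C4.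

What should this look like from the structures alone? One would expect a retro cycloaddition of the pericyclic kind, running through a single transition state in one continuous stage. Which bond should give way first? The forecaster reasoned that C5-O1 would lead. It thought of that bond as an allylic one beside the double bond. It argued that the oxygen on the carbonyl carbon could absorb developing charge. It judged that C7-C9 would be stiffer, and that it would give way mainly after the other bond was largely gone. How high should the climb be? The forecaster argued that the ester unit and both breaking bonds would have to be disturbed before carbon dioxide and the diene paid anything back. The forecaster expected a transition state neither very early nor very late.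

I carry those points along the path, from the reactant end. Energies are given in electronic energy at B3LYP-D3(BJ)/def2-SVP in the gas phase, unless something else is named, and a barrier is counted from the minimum at the reactant end of the path. The bond orders are of Wiberg's kind, in the IAO basis.

I stop at a point on the climb and look at the two bonds that break. 26% into the stretch of the path in which the bonds change, the electronic energy at B3LYP-D3(BJ)/def2-SVP in the gas phase stands at 28.8 kcal/mol above the minimum at the reactant end of the path; C7-C9 is 1.57 Å long (bond order 0.89), C5-O1 is 1.92 Å long (0.63).

Next I go to the top. How high is it? The calculation gives a barrier of 38.0 kcal/mol in electronic energy above the minimum at the reactant end of the path at B3LYP-D3(BJ)/def2-SVP in the gas phase. Beside it stands a barrier of 43.6 kcal/mol in electronic energy above the minimum at the reactant end of the path at ωB97M-V/def2-TZVP//B3LYP-D3(BJ)/def2-SVP in the gas phase. The blind forecast of 39.0 kcal/mol for the barrier in electronic energy above the minimum at the reactant end of the path at B3LYP-D3(BJ)/def2-SVP in the gas phase lies 1.0 kcal/mol over the calculated value and counts as a hit.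

Where on the path does the transition state lie? The transition state comes at 51% of the stretch of the path in which the bonds change. On the position of the saddle point, the blind forecast that the transition state would be central holds: judged by how far the bond changes have come, the transition state is central. Which of the two breaking bonds has come further there? At the transition state, C5-O1 is further along than C7-C9.

Now I go down the far side, to a point close to the product end. The same two bonds are the ones to read. 97% into the stretch of the path in which the bonds change, the electronic energy at B3LYP-D3(BJ)/def2-SVP in the gas phase stands at 18.3 kcal/mol above the minimum at the reactant end of the path; C7-C9 is 2.33 Å long (bond order 0.10), C5-O1 is 2.56 Å long (0.02).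

Do the two bonds change together or one after the other? I compare where each one stands in its own change. C5-O1 reaches half of its change at 38% of the stretch of the path in which the bonds change, and C7-C9 reaches half of its change at 63% of that stretch. As to the sequence, the blind forecast that C5-O1 would change before C7-C9 along the path holds: along the path C7-C9 lags behind C5-O1. Then the shape of the whole path: the forecast that the path would run in one stage holds: along the path the bonds change in one stage.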